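`C/[N+:5]([CH2-:9])=[CH:6]/C.C[C:1]#[C:8]c1ccco1`

One change only: the furan ring on C8 is joined through the carbon bonded to the ring oxygen in the 2-furyl member, `C[C:1]#[C:8]c1ccco1`, and through a carbon with one ring carbon between it and that oxygen in the 3-furyl member, `C[C:1]#[C:8]c1ccoc1`. The methyl group on C1 stays, and the other partner, `[CH2-]/[N+](C)=C\C`, is identical in both. The reaction as drawn for the 3-furyl member: `C/[N+:5]([CH2-:9])=[CH:6]/C.C[C:1]#[C:8]c1ccoc1>>C[N:5]1[CH2:9][C:1](C)=[C:8](c2ccoc2)[C@H:6]1C`.

Reading it through: two bonds form, C6-C8 and C9-C1, and C6, C8, C1, C9 and N5 end up in a five-membered ring. C6-N5 drops to a single bond. C8-C1, a triple bond in the alkyne, is drawn as a double bond in the product. The varied group sits directly on C8, an atom that gains a bond. C1, at the other end of the triple bond, also gains one and has the furan ring one atom off.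

Open questions for these notes. What does moving the ring oxygen do to the barrier? Does anything change around C8 at the transition state? What happens at C9-C1, on the other alkyne carbon? And where does the step end?

Here the level is ωB97M-V/def2-TZVP//B3LYP-D3(BJ)/def2-SVP in the gas phase, energies are told in electronic energy and a barrier is measured from the separated molecules, save where something else is named. For this one edit at C8, from the 2-furyl member to the 3-furyl member the barrier in electronic energy above the separated molecules at ωB97M-V/def2-TZVP//B3LYP-D3(BJ)/def2-SVP in the gas phase goes up by 2.7 kcal/mol, from 1.4 kcal/mol to 4.1 kcal/mol.

Now the two transition states, side by side. The bond to look at next is C6-C8, the new bond on the atom carrying the furan ring. Then C9-C1, at the alkyne carbon with the methyl group. How far has each come in each member, and how evenly do the two change? The bond orders are of Wiberg's kind, in the IAO basis, at B3LYP-D3(BJ)/def2-SVP. On the place along the path, the transition state is early in both members. Bond by bond, the two members are about the same in the mean share of their change in bond order that the two forming bonds have made, the share of its change in bond order that C6-C8 has made, the share of its change in bond order that C9-C1 has made and the synchronicity, all at the transition state.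

Next, the end of the step, the two ring products `CC1=C(c2ccoc2)[C@@H](C)N(C)C1` and `CC1=C(c2ccco2)[C@@H](C)N(C)C1`. The reaction energy in electronic energy between the separate, relaxed molecules of the two sides at ωB97M-V/def2-TZVP//B3LYP-D3(BJ)/def2-SVP in the gas phase for the 2-furyl member, -85.1 kcal/mol, is lower than that for the 3-furyl member, -83.9 kcal/mol.

To close, the two barriers again at the level of the geometries: the barrier in electronic energy above the separated molecules at B3LYP-D3(BJ)/def2-SVP in the gas phase for the 3-furyl member, 0.9 kcal/mol, is higher than that for the 2-furyl member, -1.7 kcal/mol.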